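`C/[CH:5]=[CH:9]/[CH:4]=[CH2:6].O=C1C=C(Cl)C(=O)[CH:3]=[CH:8]1`

Student: When the methyl group on the diene is swapped for a bromo group, what happens to the step in which the ring closes?

Tutor: Begin with the ring of atoms in which the bonds change. It has six atoms: C5, C9, C4 and C6 of the diene, and C3 and C8 of the other molecule. The transition state is exo in both members. The methyl member is `[CH2:6]=[CH:4]/[CH:9]=[CH:5]/C` with `O=C1[CH:8]=[CH:3]C(=O)C(Cl)=C1`, and the bromo member is `[CH2:6]=[CH:4]/[CH:9]=[CH:5]/Br` with that same molecule. Two bonds form, C6-C3 and C5-C8. C4-C9 rises to a double bond, while C6-C4, C9-C5 and C3-C8 each drop to a single bond.

The one change sits on C5, the end of the diene that gains the new bond C5-C8. C6, the other end, is identical in both members, and the other molecule is identical too. What does the swap do to the barrier? Does the charge on C5 stay put at the transition state? How evenly do the bonds change, and where does the step end?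

For the energies, the level is ωB97M-V/def2-TZVP//B3LYP-D3(BJ)/def2-SVP in the gas phase and the energies are given in electronic energy, unless something else is named; a barrier is counted from the separated molecules. Between the two groups, from the methyl member to the bromo member the barrier in electronic energy above the separated molecules at ωB97M-V/def2-TZVP//B3LYP-D3(BJ)/def2-SVP in the gas phase goes up by 3.1 kcal/mol, from 14.2 kcal/mol to 17.3 kcal/mol.

Now look at each transition state. For what comes next, the bond orders are of Wiberg's kind, in the IAO basis and the charges are IAO charges, at B3LYP-D3(BJ)/def2-SVP. How far along the path does each one stand? The transition state is early in both members. Turn to the forming bonds and to the atoms C6, C3 and C8 at their ends: the two members are about the same in the mean share of their change in bond order that the two forming bonds have made, the charge on C6, the charge on C3 and the charge on C8, all at the transition state.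

C5 itself carries the changed group, and its charge is the next thing to ask about. The charge on C5 at the transition state of the bromo member, -0.18 e, is more negative than that at the transition state of the methyl member, -0.06 e. How evenly do the bonds change in each member? The methyl member has a synchronicity of 0.83 at the transition state of the methyl member, and the bromo member has a synchronicity of 0.88 at the transition state of the bromo member.

The products are `C[C@@H:5]1[CH:9]=[CH:4][CH2:6][C@H:3]2C(=O)C(Cl)=CC(=O)[C@@H:8]12` and `O=C1C=C(Cl)C(=O)[C@@H:3]2[CH2:6][CH:4]=[CH:9][C@@H:5](Br)[C@H:8]12`, each with a new six-membered ring holding the double bond C4-C9. Setting each product against its starting molecules, the reaction energy in electronic energy between the separate, relaxed molecules of the two sides at ωB97M-V/def2-TZVP//B3LYP-D3(BJ)/def2-SVP in the gas phase for the bromo member, -46.5 kcal/mol, is lower than that for the methyl member, -43.9 kcal/mol.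

A second pair of barriers stands beside the first: the barrier in electronic energy above the separated molecules at B3LYP-D3(BJ)/def2-SVP in the gas phase for the methyl member, 6.7 kcal/mol, is lower than that for the bromo member, 10.2 kcal/mol.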